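Let me start with what the forecaster could see, and what it could not. You get the same view: two structures, the bonds that change, the level and the medium, and nothing from the calculation itself. The reaction as drawn is `COC(=O)[N:5]=[N+:2]=[N-:3].C=CC[CH:7]=[CH2:1]>>C=CC[C@@H:7]1[N:3]=[N:2][N:5](C(=O)OC)[CH2:1]1`. As drawn, from left to right, this step is a 1,3-dipolar cycloaddition of an azide to an alkene. Partner A is `COC(=O)[N:5]=[N+:2]=[N-:3]`, which bears N2, N3 and N5, and partner B is `C=CC[CH:7]=[CH2:1]`, which bears C1 and C7.

Read the drawing with me. In partner A, N5 carries the ester group and N3 is the free end of the azide chain, with N2 between them. In partner B, C1 is the terminal carbon of a vinyl group and C7 is its neighbour, the carbon that carries the rest of the chain. The second double bond stands beyond a saturated carbon. Which atoms meet? Two bonds form, N5-C1 and N3-C7, so a ring of five atoms closes: N2, N3, C7, C1 and N5.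

What would you say from that alone? The forecaster reasoned that the ester group on N5 would pull electron density out of the azide. The forecaster judged the alkene only mildly nucleophilic. The forecaster thought that N3 would be the most reactive end of the dipole. It reasoned that N5 should be held back by the ester group, with its lone pair partly tied up in the carbonyl. The forecaster expected N3-C7 to be the shorter of the two forming bonds at the transition state. How high should the barrier be? The forecaster argued that joining N3 to the substituted carbon C7 was the less natural pairing for this match. It expected that pairing to add some cost at C7 and to push the barrier up. And the look of the transition state? The forecaster concluded that it would be central.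

Now the calculation. The path has a single stage. Take the saddle point and look at the two new bonds. The optimised structure has N5-C1 measuring 2.17 Å at the transition state. The forecast of 2.30 Å for N5-C1 is 0.13 Å longer than the calculated value and counts as a hit. For the other new bond the calculation has N3-C7 measuring 2.16 Å. The forecast of 2.18 Å for N3-C7 is 0.02 Å longer than the calculated value and counts as a hit. N5-C1 at the transition state, 2.17 Å, and N3-C7, 2.16 Å, are about the same. And where do these bonds arrive? The product end of the path has N5-C1 measuring 1.46 Å at the product end of the path and N3-C7 measuring 1.49 Å.

Lengths are one measure of a bond. The bond orders are of Wiberg's kind, in the IAO basis and the charges are IAO charges, at B3LYP-D3(BJ)/def2-SVP. How far have the bonds come at the saddle point? The forming pair stands at N5-C1 with a bond order of 0.30 at the transition state and N3-C7 with a bond order of 0.34. The same saddle point has N5-N2 with a bond order of 1.36, N2-N3 with a bond order of 2.14 and C1-C7 with a bond order of 1.56. Put as progress, N5-C1 has covered 31% of the way to its product bond order, and N3-C7 has covered 35% of the way to its product bond order. The two forming bonds have made 33% of their change in bond order on average. The blind forecast that the transition state would be central does not hold: this is an early transition state.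

Which way has charge moved by then? Partner A has taken up 0.12 e of charge at the transition state, and partner B has given up 0.12 e of charge at the transition state. What do the frontier orbitals of the separate molecules look like? Partner A has the HOMO of partner A at -8.1 eV at B3LYP-D3(BJ)/def2-SVP and the LUMO of partner A at -1.5 eV at B3LYP-D3(BJ)/def2-SVP. Partner B has the HOMO of partner B at -7.0 eV at B3LYP-D3(BJ)/def2-SVP and the LUMO of partner B at 0.2 eV at B3LYP-D3(BJ)/def2-SVP. The gap from the HOMO of partner A to the LUMO of partner B at B3LYP-D3(BJ)/def2-SVP, 8.3 eV, is larger than the gap from the HOMO of partner B to the LUMO of partner A at B3LYP-D3(BJ)/def2-SVP, 5.6 eV.

What does reaching that geometry cost? Barriers are counted from the separated molecules; unless something else is named they are given in electronic energy, in the gas phase, at ωB97M-V/def2-TZVP//B3LYP-D3(BJ)/def2-SVP. In the split into distortion and interaction, the 22.7 kcal/mol of electronic energy to distort partner A, the 5.7 kcal/mol of electronic energy to distort partner B and the electronic interaction energy of -16.0 kcal/mol between them add up to the barrier of 12.4 kcal/mol in electronic energy above the separated molecules at B3LYP-D3(BJ)/def2-SVP in the gas phase. Over the whole step the calculation has a -33.0 kcal/mol reaction energy in electronic energy between the separate, relaxed molecules of the two sides at ωB97M-V/def2-TZVP//B3LYP-D3(BJ)/def2-SVP in the gas phase. How high is the barrier, then? The calculation gives a 19.9 kcal/mol barrier in electronic energy above the separated molecules at ωB97M-V/def2-TZVP//B3LYP-D3(BJ)/def2-SVP in the gas phase. The blind forecast of 21.0 kcal/mol for the barrier in electronic energy above the separated molecules at ωB97M-V/def2-TZVP//B3LYP-D3(BJ)/def2-SVP in the gas phase lies 1.1 kcal/mol over the calculated value and counts as a hit.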